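The reactant `Nc1cnn[nH]1`, with labels `N[c:4]1[nH][n:1][n:5][cH:8]1`, is a five-membered ring of two carbons and three nitrogens. C4 carries the only substituent, an amino group, and its ring neighbours are C8 and the nitrogen that bears hydrogen. That nitrogen is in turn bonded to N1, and the ring runs on through N5 to C8, which holds a hydrogen. In the product `N[C@:4]12N[N:1]1[N:5]=[CH:8]2` a new bond C4-N1 forms across the ring. This closes a three-membered ring of C4, the hydrogen-bearing nitrogen and N1, fused along C4-N1 to a four-membered ring of C4, N1, N5 and C8. As drawn, no bond breaks, C4 ends with four single bonds, and the remaining double bond stands between C8 and N5.

From these structures the forecaster reasoned that the price of the step would be the lost delocalisation of the five-membered ring and the two small rings that replace it. It thought that the amino group would lose its conjugation once C4 is saturated, and that it would give the transition state no help. The forecaster expected the product to lie very high in energy. It therefore expected a very high barrier and a late transition state. Bond formation and puckering of the ring should go on jointly, in the forecaster's view, so that the path would run in one stage.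

Two conventions are needed for the walk along the path: energies are given in electronic energy at B3LYP-D3(BJ)/def2-SVP in the gas phase, unless something else is named, and a barrier is counted from the minimum at the reactant end of the path, and the bond orders are of Wiberg's kind, in the IAO basis.

The quantity to watch from the reactant end is the contact across the ring between the amino-bearing carbon and the nitrogen two positions away. The calculation finds that at 26% of the stretch of the path in which the bonds change the electronic energy at B3LYP-D3(BJ)/def2-SVP in the gas phase is 93.6 kcal/mol above the minimum at the reactant end of the path, with C4-N1 at 1.92 Å (bond order 0.40). Where is the saddle point? According to the calculation, the transition state lies at 29% of the stretch of the path in which the bonds change. On its position: the blind forecast that the transition state would be late does not hold: judged by how far the bond changes have come, the transition state is central.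

How high is the climb? The calculation gives a barrier of 93.6 kcal/mol in electronic energy above the minimum at the reactant end of the path at B3LYP-D3(BJ)/def2-SVP in the gas phase. A single-point energy on the same geometry gives a barrier of 89.8 kcal/mol in electronic energy above the minimum at the reactant end of the path at ωB97M-V/def2-TZVP//B3LYP-D3(BJ)/def2-SVP in the gas phase. On the height: the blind forecast of 68.0 kcal/mol for the barrier in electronic energy above the minimum at the reactant end of the path at B3LYP-D3(BJ)/def2-SVP in the gas phase came out 25.6 kcal/mol too low.

Beyond the saddle point the same contact remains the thing to look at, now near the product end of the stretch. There the calculation finds that at 92% of the stretch of the path in which the bonds change the electronic energy at B3LYP-D3(BJ)/def2-SVP in the gas phase is 81.9 kcal/mol above the minimum at the reactant end of the path, with C4-N1 at 1.60 Å (bond order 0.78). What remains is the course of the bond changes over the whole path, and here the blind forecast that the path would run in one stage holds: along the path the bonds change in one stage.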